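`COC(=O)[N-:7]/[N+:8](C)=[N:6]/C.CC(=O)O[CH:9]=[CH2:5]`

Two bonds have to be made, N6-C5 and N7-C9, in the reaction `COC(=O)[N-:7]/[N+:8](C)=[N:6]/C.CC(=O)O[CH:9]=[CH2:5]>>COC(=O)[N:7]1[N:8](C)[N:6](C)[CH2:5][C@@H:9]1OC(C)=O`. Nothing is lost from either molecule and no bond is cut outright as drawn: N6-N8 drops to a single bond, and C5-C9 drops to a single bond.

As drawn, from left to right, this step is a 1,3-dipolar cycloaddition of an azimine to an alkene.

Take the left-hand molecule, `C/[N:6]=[N+:8](\C)[N-:7]C(=O)OC`, as a chain of three nitrogens. N7 carries the ester group and the formal negative charge, N8 in the middle carries a methyl group and the formal positive charge, and N6 carries the other methyl group. The alkene, `[CH2:5]=[CH:9]OC(C)=O`, has an acetoxy group on C9, and C5 is a plain methylene end. Joining the ends of the nitrogen chain to the alkene carbons links N6 to C5 and N7 to C9, so the carbon with the acetoxy group ends up bonded to the nitrogen with the ester group. The drawn product, `COC(=O)N1[C@@H](OC(C)=O)CN(C)N1C`, is a five-membered ring of three nitrogens and two carbons. The ester group, both methyl groups and the acetoxy group all come through unchanged as drawn.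

Anyone who wants to make this ring has two practical concerns: the position of the transition state on the path and the height of the barrier. The route followed here passes through the exo transition state. The path runs in one stage. What follows is electronic energy at B3LYP-D3(BJ)/def2-SVP in the gas phase wherever nothing else is named, with each barrier counted from the complex of the two partners. Bond orders are Wiberg bond orders in the IAO basis.

Where on the path does the transition state lie? The transition state lies at 50% of the stretch of the path in which the bonds change. Look there at the pairs N6 with C5 and N7 with C9: at 50% of the stretch of the path in which the bonds change the electronic energy at B3LYP-D3(BJ)/def2-SVP in the gas phase is 16.2 kcal/mol above the complex of the two partners, with N6-C5 at 2.07 Å (bond order 0.43), N7-C9 at 2.15 Å (0.32).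

How far have the changes come at this saddle point? Judged by how far the bond changes have come, the transition state is early.

How high is the barrier? The calculation gives a barrier in electronic energy above the complex of the two partners at B3LYP-D3(BJ)/def2-SVP in the gas phase that comes to 16.2 kcal/mol. Beside it stands a barrier in electronic energy above the complex of the two partners at ωB97M-V/def2-TZVP//B3LYP-D3(BJ)/def2-SVP in the gas phase that comes to 21.1 kcal/mol.

Next, keep an eye on the same four atoms, N6, C5, N7 and C9: at 97% of the stretch of the path in which the bonds change the electronic energy at B3LYP-D3(BJ)/def2-SVP in the gas phase is 17.2 kcal/mol below the complex of the two partners, with N6-C5 at 1.49 Å (bond order 0.98), N7-C9 at 1.61 Å (0.87). The point at 97% of that stretch is not the path's end: its energy stands 12.3 kcal/mol above the minimum at the product end of the path. The step comes with a reaction energy in electronic energy between the minima at the two ends of the path at B3LYP-D3(BJ)/def2-SVP in the gas phase that comes to -29.5 kcal/mol.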